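Notes to self on this step: `C[N-:3][N+:6]#[C:1]C(F)(F)F.CS[C:4]#[C:8]C>>CS[c:4]1[n:3](C)[n:6][c:1](C(F)(F)F)[c:8]1C`. Bonds to make: C1-C8 and N3-C4. Nothing breaks outright. What has to give way is bond order: C1-N6 and C8-C4 are each drawn as a triple bond on the left, and on the right each is a bond of the new ring. N6-N3 joins the two formally charged nitrogens, and it stays on as a ring bond.

Start with `C[N-:3][N+:6]#[C:1]C(F)(F)F`. The chain runs N3, N6, C1, with the formal minus on N3, the formal plus on N6, a methyl group on N3 and the trifluoromethyl group on C1. The two ends of that chain, N3 and C1, take up the new bonds, and N6 in the middle takes none. Now `CS[C:4]#[C:8]C`. The ends of its triple bond are C4, which carries the methylthio group, and C8, which carries a methyl group.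

Pairing the ends as drawn: N3 meets C4 and C1 meets C8, both in the same step. In `CS[c:4]1[c:8](C)[c:1](C(F)(F)F)[n:6][n:3]1C` the methylthio group therefore stands next to the methylated nitrogen, and the trifluoromethyl group stands on the carbon next to the methyl-bearing C8. Walking round the product gives N3, N6, C1, C8, C4 and back to N3, a ring of five atoms. All four substituents are kept, no atom is lost, and N6 is the one ring atom with no substituent. In the Kekulé drawing of the product, C1-N6 and C8-C4 are double bonds.

At the saddle point the reacting atoms form a ring of five atoms. How high is the barrier to reach it?

Each number in a solvent rests on single points at the gas-phase geometries, in electronic energy at B3LYP-D3(BJ)/def2-SVP, and is set against the gas phase; the barrier is counted from the complex of the two partners; up to 0.5 kcal/mol counts as about the same. For this cycloaddition the calculation gives a barrier of 12.0 kcal/mol in the gas phase. In the conductor-like model acetonitrile raises the barrier by 1.2 kcal/mol and toluene raises it by 0.7 kcal/mol. In SMD acetonitrile raises the barrier by 1.4 kcal/mol and toluene raises it by 0.6 kcal/mol. Which of the two continuum models is used, the conductor-like one or SMD, moves the barrier by no more than 0.5 kcal/mol for either solvent. Charges are IAO charges. The labelled atoms are, as drawn, N3, N6 and C1 of the one partner and C4 and C8 of the other, and the bonds that change at them are the new bonds C1-C8 and N3-C4 plus C1-N6, C8-C4 and N6-N3. Signs aside, the labelled atoms bear 0.18 e less charge at the transition state than at the reactant end of the path. Of every 100 steps computed alike whose labelled atoms bear over 0.10 e less charge, signs aside, at the transition state, acetonitrile in the conductor-like model lowers the barrier in 31, leaves it about the same in 36 and raises it in 33: this step is one of the 33 with the higher barrier; in SMD acetonitrile raises this step's barrier.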